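The bonds to make and break in `C[Si](C)(C)CC[C:5]#[CH:6].C[S:9][OH:2]>>C[Si](C)(C)CC[C:5](=[CH2:6])[S@@:9](C)=[O:2]` are these: C6-H2 and C5-S9 form, and O2-H2 breaks. As drawn, from left to right, this step is a syn addition of a sulfenic acid to an alkyne over five centres, giving the vinyl sulfoxide. The left side holds two molecules. `[CH:6]#[C:5]CC[Si](C)(C)C` is a terminal alkyne: C6 is the end carbon and carries one hydrogen, and C5 carries a chain of two methylene groups that ends in a trimethylsilyl group. `C[S:9][OH:2]` is the sulfenic acid, in which S9 carries a methyl group and O2, and O2 carries H2. The right side holds one molecule, `[CH2:6]=[C:5](CC[Si](C)(C)C)[S@@:9](C)=[O:2]`. Every atom of the two molecules on the left ends up in this one product, and no by-product is drawn. H2 passes from O2 to C6, which now stands as a methylene end with two hydrogens. C5 takes S9 as its new neighbour, beside the two-carbon chain and C6. C5-C6, drawn triple in the alkyne, is drawn double in the product. At S9 the drawing now has three partners, C5, the methyl group and O2, with the sulfur-oxygen link written double where the acid has it single. S9 is drawn with one defined configuration. Electronic energies in the gas phase are used throughout; reaction energies are differences between the separate, relaxed molecules of the two sides; only the level of the energy changes: the geometries are those of B3LYP-D3(BJ)/def2-SVP. For this step the calculation gives a reaction energy of -19.0 kcal/mol at B3LYP/def2-SVP and of -29.3 kcal/mol at B3LYP-D3(BJ)/def2-SVP; that is a shift of -10.3 kcal/mol. For this class (289 counted steps), shifts run from -9.7 kcal/mol to -5.6 kcal/mol in eight cases of ten, with a median of -7.2 kcal/mol; among those counted, this step lies under that span. On a further step of the class, take 7.2 kcal/mol off its reaction energy at B3LYP/def2-SVP to estimate the one at B3LYP-D3(BJ)/def2-SVP; the margin is 2.5 kcal/mol, as far as that span reaches from the median; that margin is on the change of level alone. For this step the rule yields -19.0 kcal/mol less 7.2 kcal/mol, that is -26.2 kcal/mol, where B3LYP-D3(BJ)/def2-SVP gives -29.3 kcal/mol, 3.1 kcal/mol away, outside the margin.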